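`CCC[C:2]#[N+:3][S-:6].C[C:7](c1ncco1)=[O:1]`

Nothing here is taken on trust, so start from what is drawn. Two bonds have to be made, C2-C7 and S6-O1, in this reaction: `CCC[C:2]#[N+:3][S-:6].C[C:7](c1ncco1)=[O:1]>>CCC[C:2]1=[N:3][S:6][O:1][C@@:7]1(C)c1ncco1`. No atom leaves. C7-O1 drops to a single bond, and C2-N3, drawn triple on the left, is drawn double on the right.

The molecule `CCC[C:2]#[N+:3][S-:6]` holds a chain of C2, N3 and S6, with a propyl group on C2, a formal plus charge on N3 and a formal minus charge on S6. The molecule `C[C:7](=[O:1])c1ncco1` has C7 as its carbonyl carbon and O1 as its carbonyl oxygen; C7 also bears a methyl group and an oxazole ring. So C2 and S6, the two ends of that chain, have to reach C7 and O1, the two ends of the carbonyl group. The product `CCC[C:2]1=[N:3][S:6][O:1][C@@:7]1(C)c1ncco1` holds two five-membered rings. The new one runs from C2 through N3, S6, O1 and C7 back to C2. N3 and S6 carry no formal charge there, and C7 is drawn as a stereocentre.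

As drawn, from left to right, this step is a 1,3-dipolar cycloaddition of a nitrile sulfide to a carbonyl group. This way round is one of two ways in which these two partners could add; calculation alone does not settle which way such partners take in an experiment.

Every number needs its terms. Here the level is B3LYP-D3(BJ)/def2-SVP in the gas phase, the energies are given in electronic energy and a barrier is counted from the complex of the two partners, unless something else is named. Also, the bond orders are of Wiberg's kind, in the IAO basis.

How far apart are C2 and C7, and S6 and O1, near the start of the stretch in which they change? 4% into the stretch of the path in which the bonds change, the electronic energy at B3LYP-D3(BJ)/def2-SVP in the gas phase stands at 7.1 kcal/mol above the complex of the two partners; C2-C7 is 2.62 Å long (bond order 0.05), S6-O1 is 2.76 Å long (0.05). And at the middle of that stretch, what ties C2 to C7 and S6 to O1? 50% into that stretch the energy stands at 20.3 kcal/mol; C2-C7 is 2.06 Å long (bond order 0.35), S6-O1 is 2.38 Å long (0.26).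

Where does the transition state lie, then? The transition state comes at 55% of the stretch of the path in which the bonds change. How far have the two forming bonds come there? Early or late is judged here by the bond orders: on average the two forming bonds have come 44% of their way at the transition state (early under 40%, late over 60%), which makes it central; the place on the way, in per cent of the stretch, is a second measure. The path runs in one stage.

What does that pass cost? The step has to clear a barrier that comes to 20.9 kcal/mol in electronic energy above the complex of the two partners at B3LYP-D3(BJ)/def2-SVP in the gas phase. Beside it stands a barrier that comes to 22.2 kcal/mol in electronic energy above the complex of the two partners at ωB97M-V/def2-TZVP//B3LYP-D3(BJ)/def2-SVP in the gas phase.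

What length and order do C2-C7 and S6-O1 reach where the stretch runs out? 100% into the stretch of the path in which the bonds change, the electronic energy at B3LYP-D3(BJ)/def2-SVP in the gas phase stands at 1.9 kcal/mol above the complex of the two partners; C2-C7 is 1.57 Å long (bond order 0.90), S6-O1 is 1.89 Å long (0.76). From the point at 100% of that stretch the energy has 5.4 kcal/mol yet to fall to the minimum at the product end of the path. The calculation gives a -3.5 kcal/mol reaction energy in electronic energy between the minima at the two ends of the path at B3LYP-D3(BJ)/def2-SVP in the gas phase. B3LYP-D3(BJ)/def2-SVP puts this step's reaction energy too high: on the same geometries ωB97M-V/def2-TZVP gives -16.7 kcal/mol.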